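`C=C[N:6]=[N+:4]=[N-:2].C[C:8]#[C:1]c1ccccn1>>C=C[n:6]1[n:4][n:2][c:8](C)[c:1]1-c1ccccn1`

`C=C[N:6]=[N+:4]=[N-:2].CC(=O)OC[C:1]#[C:8]C>>C=C[n:6]1[n:4][n:2][c:8](C)[c:1]1COC(C)=O`

One class holds both reactions shown: taken from left to right as drawn, either one is a 1,3-dipolar cycloaddition of an azide to an alkyne.

Both reactions start from the same azide, with a vinyl group on N6 of the chain N6, N4, N2, and both alkynes carry a methyl group on C8. In each case the left-hand side is that azide plus one alkyne, with a triple bond between C1 and C8. The right-hand side is one molecule built on a triazole. That ring has five atoms, three nitrogens and two carbons. Two new bonds close it: N6-C1 forms and N2-C8 forms, in the 2-pyridyl member and the acetoxymethyl member alike. What is gone on the right is the open azide chain, with its formal charges on N4 and N2, and the triple bond; C1 and C8 stay joined, now as neighbours in the ring. The one change between the reactions is the group on C1, an atom whose bonds change. In the 2-pyridyl member, C1 carries a pyridine ring through the ring carbon next to its nitrogen, on both sides. In the acetoxymethyl member, C1 carries a methylene carbon on both sides, with the ester oxygen and the acetyl part beyond it.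

The four numbers rest on the structures optimised at B3LYP-D3(BJ)/def2-SVP; the four reaction energies are electronic energies, computed for the gas phase; right-hand side less left-hand side, taken between the separate, relaxed molecules of the two sides: that is either member's reaction energy; a difference of 1.0 kcal/mol or less is too close to call; above that, the lower reaction energy is the more negative or less positive one.

The 2-pyridyl member's reaction energy at B3LYP-D3(BJ)/def2-SVP amounts to -72.1 kcal/mol, the acetoxymethyl member's to -73.6 kcal/mol: a difference of 1.5 kcal/mol, and the acetoxymethyl member lies lower.

At ωB97M-V/def2-TZVP the 2-pyridyl member shows a reaction energy of -71.7 kcal/mol, the acetoxymethyl member one of -73.0 kcal/mol; the two differ by 1.3 kcal/mol, with the acetoxymethyl member the lower.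

The difference, the acetoxymethyl member's reaction energy less the 2-pyridyl member's, is itself a reaction energy: that of a formal exchange, the acetoxymethyl member's reaction run forwards and the 2-pyridyl member's run backwards.

From B3LYP-D3(BJ)/def2-SVP to ωB97M-V/def2-TZVP, +0.4 kcal/mol is the shift of the 2-pyridyl member's reaction energy and +0.6 kcal/mol that of the acetoxymethyl member's; that takes the difference from -1.5 kcal/mol to -1.3 kcal/mol: a change of 0.2 kcal/mol.

For 420 pairs from 327 reactions of the class, the median sizes are 0.6 kcal/mol for the shift of a reaction energy and 0.4 kcal/mol for the change of a difference; in eight pairs out of ten the change stays at 0.8 kcal/mol or less; of 264 pairs with a lower member at B3LYP-D3(BJ)/def2-SVP, that member is still the lower at ωB97M-V/def2-TZVP in 237, the other one in none, and the call is too close in 27; this pair was itself counted.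

In the case of one more pair from this class, no correction is applied: the difference at B3LYP-D3(BJ)/def2-SVP is taken over at ωB97M-V/def2-TZVP, and eight times out of ten that misses by 0.8 kcal/mol or less; the lower member stays the lower in 237 of 264 pairs that can be ranked; one reaction energy alone shifts by 0.6 kcal/mol in the median, more than the 0.4 kcal/mol of a difference but short of double; what is measured is the change of level, not the error of either level.

This pair's own difference changes by 0.2 kcal/mol between the two settings, within the rule's 0.8 kcal/mol; and the acetoxymethyl member keeps the lower reaction energy from B3LYP-D3(BJ)/def2-SVP to ωB97M-V/def2-TZVP.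

How often such an estimate holds was counted on some computed cases of the class; for further cases it may hold less often.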